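`c1coc([C@@H:8]2[CH:2]=[CH:6][S:1]2)c1>>c1coc(/[CH:8]=[CH:2]/[CH:6]=[S:1])c1`

`Fc1ccc([C@H:8]2[CH:2]=[CH:6][S:1]2)cc1>>Fc1ccc(/[CH:8]=[CH:2]/[CH:6]=[S:1])cc1`

Read from left to right, both reactions drawn here are of one class: each is a four-electron ring opening of a 2H-thiete.

The core is the same in both reactions: a four-membered ring of one sulfur and three carbons, S1, C6, C2 and C8. C6 and C2 carry the ring's double bond, S1 joins C6 to C8, and C8 is the saturated carbon, with one hydrogen on it. The bond changes are the same as well. S1-C8 breaks, and no bond forms between atoms that were apart. S1-C6 rises to a double bond, C2-C8 rises to a double bond, and C6-C2 drops to a single bond. The two reactions differ in the group on C8. In the 2-furyl member that group is a furan ring, five-membered with one oxygen, joined to C8 through the carbon next to that oxygen. In the 4-fluorophenyl member it is a benzene ring with fluorine opposite the point of attachment. In both, the group stands directly on C8, one end of the bond that breaks. Each product is an open chain of four heavy atoms, with sulfur on C6 at one end and the group on C8 at the other, and its C2-C8 double bond is drawn trans.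

All barriers here are electronic energies from one level, B3LYP-D3(BJ)/def2-SVP; gaps of 1.0 kcal/mol or less are left uncalled; each structure is the one optimised in the gas phase, with the solvent model added by a single-point calculation; the two barriers have the same kind of zero: the reactant at its lowest located minimum.

In the gas phase the barrier is 11.7 kcal/mol for the 2-furyl member and 14.0 kcal/mol for the 4-fluorophenyl member; between the two lies a gap of 2.3 kcal/mol, the 2-furyl member being the lower.

The 2-furyl member's barrier stands at 10.4 kcal/mol and the 4-fluorophenyl member's at 13.1 kcal/mol in a conductor-like polarizable continuum model of toluene: the 2-furyl member has the lower barrier, by 2.7 kcal/mol.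

The barriers move by -1.3 kcal/mol for the 2-furyl member and by -0.9 kcal/mol for the 4-fluorophenyl member between the gas phase and the conductor-like model of toluene; the 4-fluorophenyl member's barrier less the 2-furyl member's makes a gap of +2.3 kcal/mol before the change and of +2.7 kcal/mol after, a move of 0.4 kcal/mol.

Taking the counted pairs of the class together, 114 pairs of 91 reactions, a gap moves by 0.2 kcal/mol in the median where a barrier moves by 0.6 kcal/mol (sizes alone), and by 0.5 kcal/mol or less in eight pairs of ten; where the gap is called in the gas phase, in 72 pairs, the order holds in the conductor-like model of toluene in 69, turns in none and is too close to call in 3; this pair is among those counted.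

When a further pair of the class is taken up, the gap in the conductor-like model of toluene is usually found within 0.5 kcal/mol of the gap in the gas phase; against a gap's 0.2 kcal/mol, a barrier's own median move is 0.6 kcal/mol: twice as much or more; what is counted is what the change of medium does to a pair's gap, not the error of the continuum model.

Worked on this pair: a move of 0.4 kcal/mol, within the allowance of 0.5 kcal/mol; the pair's order holds: the 2-furyl member has the lower barrier in the gas phase and in the conductor-like model of toluene.

How often such an estimate holds was counted on some computed cases of the class; for further cases it may hold less often.

The gas-phase barriers are better taken from ωB97M-V/def2-TZVP, which on the same geometries gives 20.2 kcal/mol for the 2-furyl member and 21.6 kcal/mol for the 4-fluorophenyl member.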